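`FC(F)(F)O/[CH:8]=[CH:1]/[CH2:4][B:3](Cl)Cl>>FC(F)(F)O[C@@H:8]([CH:1]=[CH2:4])[B:3](Cl)Cl`

`C[Si](C)(C)/[CH:8]=[CH:1]/[CH2:4][B:3](Cl)Cl>>C[Si](C)(C)[C@H:8]([CH:1]=[CH2:4])[B:3](Cl)Cl`

As drawn, from left to right, either reaction is a 1,3-borotropic shift of an allylboron compound.

In both reactions the carbon chain remains C8, C1, C4, and the boron atom B3 carries two chlorine atoms on each side of the arrow. Each reactant is an allylboron compound: C4 is a methylene carbon bonded to B3 and C1, C1 and C8 are joined by a double bond drawn trans, and C8 bears one hydrogen and one substituent. The boron atom changes its carbon partner: B3-C8 forms and B3-C4 breaks. In the same step, C1-C8 drops to a single bond and C4-C1 rises to a double bond. The one group that differs is the substituent on C8. The trifluoromethoxy member has a trifluoromethoxy group, bonded to C8 through oxygen; the trimethylsilyl member has a trimethylsilyl group, bonded to C8 through silicon. This group sits directly on a reacting atom, the carbon that receives the boron. In each product, C8 is a stereocentre bearing hydrogen, the varied group, the dichloroboryl group and a vinyl group made up of C1 and C4, with C4 as its terminal methylene carbon.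

The energies in both media rest on the geometries optimised in the gas phase; at 1.0 kcal/mol or less a gap counts as too close to call; the barriers are told in electronic energy, all of them at B3LYP-D3(BJ)/def2-SVP; for either member a barrier is the height above the reactant at its lowest located minimum.

In the gas phase, the trifluoromethoxy member has a barrier of 28.2 kcal/mol and the trimethylsilyl member one of 21.2 kcal/mol; the trimethylsilyl member's is the lower by 7.0 kcal/mol.

The barriers in a conductor-like polarizable continuum model of acetonitrile are 25.1 kcal/mol for the trifluoromethoxy member and 18.4 kcal/mol for the trimethylsilyl member; the gap is 6.7 kcal/mol, and the lower barrier is the trimethylsilyl member's.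

The trifluoromethoxy member's barrier moves by -3.1 kcal/mol from the gas phase to the conductor-like model of acetonitrile, the trimethylsilyl member's by -2.8 kcal/mol: the gap (the trimethylsilyl member's barrier less the trifluoromethoxy member's) goes from -7.0 kcal/mol to -6.7 kcal/mol and so moves by 0.3 kcal/mol.

With 90 pairs of 91 reactions of this class counted, the same change of medium moves a barrier by 0.5 kcal/mol in the median and a pair's gap by 0.2 kcal/mol, sizes without sign; eight of ten gaps move by 0.4 kcal/mol or less; counted over the 56 pairs whose gap is called in the gas phase: the same order in the conductor-like model of acetonitrile in 54, the other order in none, too close to call in 2; this pair is among those counted.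

With a further pair of the class in view, the gap in the conductor-like model of acetonitrile is usually found within 0.4 kcal/mol of the gap in the gas phase; against a gap's 0.2 kcal/mol, a barrier's own median move is 0.5 kcal/mol: twice as much or more; none of these numbers says how accurate the continuum model is.

For this pair the gap's move is 0.3 kcal/mol: within the 0.4 kcal/mol of eight in ten; the order of the two holds, with the trimethylsilyl member the lower in the gas phase as in the conductor-like model of acetonitrile.

How often such an estimate holds was counted on some computed cases of the class; for further cases it may hold less often.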